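Two bonds have to be made in this step, and the labels on the drawn reaction name the atoms: `C[C:6]#[N+:9][CH2-:1].CN(C)[CH:3]=[CH2:5]>>CN(C)[C@@H:3]1[C:6](C)=[N:9][CH2:1][CH2:5]1`. As drawn, from left to right, this step is a 1,3-dipolar cycloaddition of a nitrile ylide to an alkene. The bonds to make are C6-C3 and C1-C5. No bond breaks, and no atom leaves either molecule. The three-atom partner is a short chain of C1, N9 and C6, with a methyl group on C6. As drawn, C1 is a methylene carbon carrying the formal negative charge, and N9 carries the formal positive charge. N9 is joined to C6 by a triple bond and to C1 by a single bond. The other molecule is a two-carbon alkene. C3 bears a dimethylamino group, attached through its nitrogen, and one hydrogen; C5 is the terminal methylene carbon with two hydrogens. C1 and C6, the two ends of the chain, are the atoms that take up the alkene: C6 bonds to C3, the carbon with the amino group, and C1 bonds to C5, the methylene end. C3-C5 drops to a single bond. The product is a neutral five-membered ring of C3, C6, N9, C1 and C5, with the drawn charges gone. In it a double bond joins C6 and N9, C6 keeps its methyl group, C1 and C5 are ring methylene carbons, and C3 holds its dimethylamino group and one hydrogen as a stereocentre of one drawn configuration. Both barriers count from the separated molecules, at B3LYP-D3(BJ)/def2-SVP in the gas phase, with geometries and harmonic frequencies of that level; in this class two molecules meet at the saddle point. The energy that vibrations keep at absolute zero, the zero-point energy, differs between starting point and saddle point: that difference is added. 9.0 kcal/mol in electronic energy, 9.9 kcal/mol with zero-point energy: a correction of +0.9 kcal/mol. Four in five of 104 counted reactions of the class show a correction from +1.0 kcal/mol to +1.6 kcal/mol, median +1.4 kcal/mol. Adding 1.4 kcal/mol to the electronic barrier of each of these reactions gave the one with zero-point energy to within 0.4 kcal/mol in at least four cases in five: the margin to keep. 9.0 kcal/mol plus 1.4 kcal/mol makes 10.4 kcal/mol; computed: 9.9 kcal/mol; the gap, 0.5 kcal/mol, lies outside the margin.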